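`O=[c:6]1[o:1][n:5][c:9](-[c:8]2ccc(F)s2)[o:4]1`

Notes to self on this step. The central ring has five atoms. C9 carries a thiophene ring through C8, and sulfur stands between C8 and the carbon that bears fluorine. C9 is also bonded to N5 and O4. N5 is bonded to O1, and C6 is the carbonyl carbon between O1 and O4. The reaction as drawn: `O=[c:6]1[o:1][n:5][c:9](-[c:8]2ccc(F)s2)[o:4]1>>O=[C:6]=[O:1].Fc1cc[c:8]([N:5]=[C:9]=[O:4])s1`. As drawn, from left to right, this step is a loss of carbon dioxide from a dioxazolone to an isocyanate (the Lossen type). Comparing the two sides, C8-N5 forms, while C8-C9, N5-O1 and C6-O4 break. The thiophene ring moves from C9 to N5.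

The forecaster reasoned that the weak nitrogen-oxygen bond would mainly set the barrier, along with how readily the migrating group could follow. The forecaster expected the thiophene ring to migrate easily. It reasoned that the sulfur and the fluorine could stabilize positive character on the migrating carbon. The forecaster expected a strongly negative reaction energy from forming carbon dioxide. It reasoned that turning the weak nitrogen-oxygen single bond into a cumulated nitrogen-carbon double bond should add to that, but this premise is mistaken: the dioxazolone already has a nitrogen-carbon double bond, and the nitrogen-oxygen bond is replaced by the C8-N5 single bond.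

Now for how high the climb is. The setting, unless another is named: electronic energy, ωB97M-V/def2-TZVP//B3LYP-D3(BJ)/def2-SVP, the gas phase, with a barrier measured from the reactant at its lowest located minimum. The calculation puts the saddle point at a 43.8 kcal/mol barrier at ωB97M-V/def2-TZVP//B3LYP-D3(BJ)/def2-SVP in the gas phase, in electronic energy, above the reactant at its lowest located minimum. The blind forecast of 31.0 kcal/mol for the barrier in electronic energy above the reactant at its lowest located minimum at ωB97M-V/def2-TZVP//B3LYP-D3(BJ)/def2-SVP in the gas phase turned out 12.8 kcal/mol too low.

One molecule goes in, yet the count has two starting points. The second one gives a 42.9 kcal/mol barrier at ωB97M-V/def2-TZVP//B3LYP-D3(BJ)/def2-SVP in the gas phase, in electronic energy, above the minimum at the reactant end of the path.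

Next, the level of theory: with the saddle point and the minima on both sides kept as optimised at B3LYP-D3(BJ)/def2-SVP, the barrier in electronic energy above the reactant at its lowest located minimum in the gas phase comes to 40.4 kcal/mol at B3LYP-D3(BJ)/def2-SVP, 45.8 kcal/mol at M06-2X/6-311+G(d,p), 41.8 kcal/mol at ωB97X-D/6-311+G(d,p), 47.9 kcal/mol at ωB97X-D/def2-SVP and 43.8 kcal/mol at ωB97M-V/def2-TZVP. Shift by shift, going from B3LYP-D3(BJ)/def2-SVP to M06-2X/6-311+G(d,p)//B3LYP-D3(BJ)/def2-SVP, in electronic energy in the gas phase, raises the barrier, counted from the reactant at its lowest located minimum, by 5.4 kcal/mol. Next, going from B3LYP-D3(BJ)/def2-SVP to ωB97X-D/6-311+G(d,p)//B3LYP-D3(BJ)/def2-SVP, in electronic energy in the gas phase, raises the barrier, counted from the reactant at its lowest located minimum, by 1.4 kcal/mol. For the third comparison, going from B3LYP-D3(BJ)/def2-SVP to ωB97X-D/def2-SVP//B3LYP-D3(BJ)/def2-SVP, in electronic energy in the gas phase, raises the barrier, counted from the reactant at its lowest located minimum, by 7.5 kcal/mol.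

Solvent comes last. At B3LYP-D3(BJ)/def2-SVP, in electronic energy, a conductor-like polarizable continuum model of acetonitrile in place of the gas phase moves the barrier, counted from the reactant at its lowest located minimum, by 0.5 kcal/mol: the two values count as about the same. Then at B3LYP-D3(BJ)/def2-SVP, in electronic energy, the SMD (solvation model based on density) continuum model of acetonitrile in place of the gas phase moves the barrier, counted from the reactant at its lowest located minimum, by 0.6 kcal/mol: the two values count as about the same. For the next medium, at B3LYP-D3(BJ)/def2-SVP, in electronic energy, a conductor-like polarizable continuum model of toluene in place of the gas phase moves the barrier, counted from the reactant at its lowest located minimum, by 0.3 kcal/mol: the two values count as about the same. Finally, at B3LYP-D3(BJ)/def2-SVP, in electronic energy, the SMD (solvation model based on density) continuum model of toluene in place of the gas phase moves the barrier, counted from the reactant at its lowest located minimum, by 0.3 kcal/mol: the two values count as about the same.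

Now where the step leads. The path ends at a -38.5 kcal/mol reaction energy at ωB97M-V/def2-TZVP//B3LYP-D3(BJ)/def2-SVP in the gas phase, in electronic energy, between the minima at the two ends of the path. The geometry's own level gives a -43.9 kcal/mol reaction energy at B3LYP-D3(BJ)/def2-SVP in the gas phase, in electronic energy, between the minima at the two ends of the path. The products come out at a -35.1 kcal/mol reaction energy at ωB97M-V/def2-TZVP//B3LYP-D3(BJ)/def2-SVP in the gas phase, in electronic energy, between the separate, relaxed molecules of the two sides. The blind forecast of -65.0 kcal/mol for the reaction energy in electronic energy between the separate, relaxed molecules of the two sides at ωB97M-V/def2-TZVP//B3LYP-D3(BJ)/def2-SVP in the gas phase turned out 29.9 kcal/mol too low.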